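`C[C:9]#[N+:3][S-:1].C[C:6](C)=[CH:8]C1CC1`

The bonds C9-C8 and S1-C6 have to be made and the orders of C9-N3 and C8-C6 have to change in `C[C:9]#[N+:3][S-:1].C[C:6](C)=[CH:8]C1CC1>>C[C:9]1=[N:3][S:1][C:6](C)(C)[C@@H:8]1C1CC1`: at what point of its path does the saddle point of this step stand, and how does that place it among the steps of its class?

The step drawn here, read from left to right, is a 1,3-dipolar cycloaddition of a nitrile sulfide to an alkene.

The answer starts with the two partners. The nitrile sulfide `C[C:9]#[N+:3][S-:1]` has a chain of three reacting atoms: C9, N3 and S1. C9 carries a methyl group and is drawn with a triple bond to N3. N3 bears the formal positive charge. S1, at the end of the chain, bears the formal negative charge and carries no further group.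

The alkene `C[C:6](C)=[CH:8]C1CC1` has its double bond between C6 and C8. C6 carries two methyl groups and no hydrogen. C8 carries one hydrogen and a cyclopropyl group, which therefore stands directly on a reacting atom. The three-membered ring of the cyclopropyl group is drawn intact in the product.

Now the bond changes. C9-C8 forms, joining the nitrile carbon to the alkene carbon that bears the cyclopropyl group. S1-C6 forms, joining the sulfur to the alkene carbon that bears the two methyl groups. C8-C6 drops to a single bond. C9-N3 is drawn triple in the nitrile sulfide and double in the product. No bond breaks in the drawing, and the nitrogen-sulfur bond is drawn single on both sides.

The product is `C[C:9]1=[N:3][S:1][C:6](C)(C)[C@@H:8]1C1CC1`, and it holds a five-membered ring. Going round that ring, one meets C9, N3, S1, C6 and C8. The formal charges on N3 and S1 are gone. C9 still carries its methyl group. C6 now has four carbon and sulfur neighbours: its two methyl groups, S1 and C8. C8 still carries its hydrogen and its cyclopropyl group, and it is drawn as a stereocentre with a defined configuration.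

At B3LYP-D3(BJ)/def2-SVP in the gas phase: electronic energies, counted from the complex of the two partners; a bond's progress is the share made of its change in Wiberg bond order between the path's two ends.

The step has a barrier of 15.9 kcal/mol and a reaction energy of -33.1 kcal/mol.

The saddle point has C9-C8 at 2.22 Å (bond order 0.29) and S1-C6 at 2.81 Å (bond order 0.23).

27%: so far, on the mean, the two forming bonds have come at the saddle point; over 410 steps of the class, computed alike, the median is 27%, and the middle eight tenths run from 22% to 32%: this step lies inside that span.

Up to a reaction energy of -33.6 kcal/mol, their median, these steps make up the more downhill half, with saddle points at a median of 26%; the other half at 29%: in this class the bonds have come less far at the saddle points of the more downhill steps; this step is of the less downhill half.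

Three classes computed alike, in the order of their median reaction energies, each with that median and with the median of how far the bonds have come at its saddle points: this step's class, 410 steps: -33.6 kcal/mol, 27%; a loss of carbon dioxide from a beta-lactone ([2+2] cycloreversion to an alkene), 142 steps: -14.7 kcal/mol, 59%; a cheletropic loss of carbon monoxide from a cyclic ketone to a diene, 333 steps: +28.4 kcal/mol, 58%.

Within 5 points of the median of this step's class: there lie eight of ten or more of its steps, and so much a next step of the class has to allow for; less far the more downhill that next step is. B3LYP-D3(BJ)/def2-SVP puts this step's reaction energy too high: on the same geometries ωB97M-V/def2-TZVP gives -42.5 kcal/mol. At ωB97M-V/def2-TZVP the median reaction energy for this step's class would be about -44 kcal/mol in place of -33.6 kcal/mol.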